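`COc1ccc([CH2:5][C:3][O:2]C)cc1`

Reading this as a synthetic chemist, I look at the reacting carbons of the left-hand molecule: a methoxy group sits directly on C3 through its oxygen O2, and a para-methoxyphenyl ring sits on the neighbouring carbon C5. The step as drawn, with labels, is `COc1ccc([CH2:5][C:3][O:2]C)cc1>>COc1ccc(/[CH:5]=[CH:3]/[O:2]C)cc1`. The step drawn here, read from left to right, is a 1,2-shift of hydrogen in a singlet carbene.

The left-hand molecule is the carbene. C3 is its carbene carbon, drawn with two bonds and carrying no hydrogen. C5 is a methylene carbon, and H5 is one of its two hydrogens. The right-hand molecule is an isomer of the left-hand one, an enol ether in which a two-carbon alkene unit links the aromatic ring to the oxygen O2. One atom changes its partner, and that atom is H5. The H5-C5 bond breaks, and H5-C3 is the new bond. The C5-C3 link, drawn single on the left, rises to a double bond on the right. On the product side, C3 and C5 each carry one hydrogen. The drawing places the aromatic ring and the methoxy group trans across that double bond, with the ring on C5 and the oxygen on C3.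

A reaction energy here is the product side's energy less the reactant side's, taken between the reactant and the product, each at its lowest located minimum; the level is B3LYP-D3(BJ)/def2-SVP in the gas phase, for geometries and harmonic frequencies too; throughout this class one molecule becomes another. The correction of this step is +1.3 kcal/mol: its reaction energy is -54.9 kcal/mol in electronic energy and -53.6 kcal/mol with zero-point energy. The correction is a change in zero-point energy, the energy that every vibration keeps even at absolute zero: as many molecules leave as entered, and what changes is how stiff the vibrations are. Across all classes, over 14,077 computed steps in which one molecule becomes another (none larger than 26 non-hydrogen atoms), the corrections have their median at 0.0 kcal/mol; -0.9 kcal/mol to +1.8 kcal/mol holds four in five; for any such step of a class not counted here the electronic reaction energy stands as the estimate; margin 1.8 kcal/mol. Narrowed to this class (117 counted steps) the median correction is +1.6 kcal/mol and four in five fall between +0.8 kcal/mol and +2.0 kcal/mol; this step's own correction lies inside that range. The finer rule puts the reaction energy with zero-point energy of a further step of the class at its electronic reaction energy plus 1.6 kcal/mol, margin 0.8 kcal/mol, as far as that range reaches from the median; both margins are on the correction between the two kinds of energy, neither on the level's own error. Worked on this step, the rule by the count of molecules keeps -54.9 kcal/mol; computed: -53.6 kcal/mol; 1.3 kcal/mol apart, inside the count's margin of 1.8 kcal/mol. By the class's median, -54.9 kcal/mol plus 1.6 kcal/mol, the estimate for this step is -53.3 kcal/mol: a gap of 0.3 kcal/mol to the computed -53.6 kcal/mol, inside the class's margin of 0.8 kcal/mol; the nearer estimate is the class's.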